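Bonds to make and break in `CC[S:1]([CH2:4][CH3:9])=[N:8]C(=O)c1ccccc1Cl>>[CH2:9]=[CH2:4].CC[S:1][NH:8]C(=O)c1ccccc1Cl`: H9-N8 has to form, while H9-C9 and C4-S1 have to break. The step drawn here, read from left to right, is a syn elimination of a sulfilimine over five centres, the nitrogen taking the beta hydrogen, giving an alkene and a sulfenamide. The reactant is a single molecule, a sulfilimine built around S1, which carries two ethyl groups and is drawn doubly bonded to N8. One ethyl group holds the labelled carbons: C4 is the methylene carbon on S1, and C9 is the terminal methyl carbon, with H9 as one of its three hydrogens. The second ethyl group carries no labels. N8 has two neighbours as drawn, S1 and the carbonyl carbon of an acyl group, and it bears no hydrogen. That acyl group is a benzoyl unit with a chlorine on the ring carbon next to the one holding the carbonyl. No formal charge is drawn on S1 or N8. Reading along the connections, H9 is bonded to C9, C9 to C4, C4 to S1 and S1 to N8, which puts the five reacting atoms in one chain with the former H9 and N8 as its two ends. C9-C4 rises to a double bond. Two molecules result. One is ethene, whose new feature is the double bond between C4 and C9. The other is a sulfenamide, where N8 now bears the former H9, the acyl group and a single bond to S1, and S1 now bears N8 and the unlabelled ethyl group. Harmonic frequencies, geometries and energies all come from B3LYP-D3(BJ)/def2-SVP; an ideal gas, 1 atm, 298.15 K; both barriers are heights above the reactant at its lowest located minimum; throughout this class one molecule passes through the saddle point. A free energy of activation holds more than the electronic barrier: the changes in zero-point energy and thermal enthalpy, and the entropy change times minus the temperature. This step's barrier: 24.5 kcal/mol in electronic energy, 21.8 kcal/mol in free energy; the correction is -2.7 kcal/mol. 95 steps of the class are counted: their median correction is -3.6 kcal/mol, and four of five run from -4.2 kcal/mol to -3.1 kcal/mol; this step's correction lies over that range. Take 3.6 kcal/mol off a further step's electronic barrier to estimate its barrier in free energy; of the class's counted steps at least four in five lay within the margin, 0.6 kcal/mol. 24.5 kcal/mol less 3.6 kcal/mol leaves 20.9 kcal/mol; computed: 21.8 kcal/mol; the gap, 0.9 kcal/mol, lies outside the margin. With the geometries unchanged, a better level, ωB97M-V/def2-TZVP, gives this step an electronic barrier of 35.4 kcal/mol.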